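At the reactant end of the path stands the isocyanide `[C-]#[N+]c1ccc(N(C)C)cc1`, in labelled form `CN(C)c1cc[c:9]([N+:1]#[C-:8])cc1`. The molecule is built on a benzene ring of six carbon atoms, and two groups stand at opposite positions of that ring. One is a dimethylamino group. The other is attached through N1: the ring carbon C9 is bonded to N1, and N1 is triple-bonded to the terminal atom C8. As drawn, N1 bears a positive formal charge and C8 a negative one. The product `CN(C)c1ccc(C#N)cc1`, in labelled form `CN(C)c1cc[c:9]([C:8]#[N:1])cc1`, keeps the ring and the dimethylamino group. In this structure C9 is bonded to C8, C8 is triple-bonded to N1, and N1 is the terminal atom; neither atom carries a formal charge.

As drawn, from left to right, this step is a rearrangement of an isocyanide to a nitrile.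

A comparison of the two drawings gives the bonds that change: C9-C8 forms and C9-N1 breaks. C8 and N1 stay joined in both structures, so the unit made of these two atoms is attached through N1 on one side and through C8 on the other. The drawings leave several matters open. How high is the barrier between the two ends of the path? Where on the stretch of bond change does the transition state lie? How many stages does the path have? At what place on that stretch is each of the two bonds half changed? And how do the two ends of the path compare in energy?

The quantities to follow are energy, bond length and bond order. What follows is electronic energy at B3LYP-D3(BJ)/def2-SVP in the gas phase wherever nothing else is named, with each barrier counted from the minimum at the reactant end of the path. By bond order is meant the Wiberg bond order in the IAO basis.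

The atoms to watch are C9, C8 and N1, along with the two distances that link C9 to the other two. At 1% of the stretch of the path in which the bonds change the electronic energy at B3LYP-D3(BJ)/def2-SVP in the gas phase is 20.2 kcal/mol above the minimum at the reactant end of the path, with C9-C8 at 2.30 Å (bond order 0.05), C9-N1 at 1.43 Å (0.96).

The next place to look at is the top of the climb, the saddle point of the path. At 67% of that stretch the energy is 41.1 kcal/mol, with C9-C8 at 1.61 Å (bond order 0.74), C9-N1 at 1.83 Å (0.41). The point at 67% of that stretch is not the path's end: its energy stands 61.6 kcal/mol above the minimum at the product end of the path. The step as drawn has a reaction energy of -20.5 kcal/mol in electronic energy between the minima at the two ends of the path at B3LYP-D3(BJ)/def2-SVP in the gas phase.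

How high, then, is the barrier? The calculation puts the climb at a 41.1 kcal/mol barrier in electronic energy above the minimum at the reactant end of the path at B3LYP-D3(BJ)/def2-SVP in the gas phase. Beside it stands a 36.6 kcal/mol barrier in electronic energy above the minimum at the reactant end of the path at ωB97M-V/def2-TZVP//B3LYP-D3(BJ)/def2-SVP in the gas phase.

The position of the saddle point on the stretch of bond change is the next matter. The transition state lies at 67% of the stretch of the path in which the bonds change, and judged by how far the bond changes have come, the transition state is late. As for the number of stages, the path has a single stage. The midpoints of the two bond changes come next. C9-C8 is half changed at 52% of the stretch of the path in which the bonds change, and C9-N1 is half changed at 58% of that stretch.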